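`CC(=O)/[CH:8]=[N+:5](/C)[O-:1].[CH:2]#[CH:3]>>CC(=O)[C@@H:8]1[N:5](C)[O:1][CH:3]=[CH:2]1`

`CC(C)(C)/[CH:8]=[N+:5](/C)[O-:1].[CH:2]#[CH:3]>>CC(C)(C)[C@H:8]1[N:5](C)[O:1][CH:3]=[CH:2]1`

One class holds both reactions shown: taken from left to right as drawn, either one is a 1,3-dipolar cycloaddition of a nitrone to an alkyne.

One group is swapped between the two: an acetyl group on C8 in the acetyl member, a tert-butyl group on C8 in the tert-butyl member. Left-hand side, in each case: two separate molecules. One is the nitrone, with a double bond C8-N5, a formal plus charge on N5 and a formal minus charge on O1. The other is ethyne, with its triple bond C2-C3. Right-hand side: one neutral molecule holding a five-membered ring, running C8, N5, O1, C3, C2 and back to C8.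

Now the bonds, told once for both members. New on the right are C8-C2 and O1-C3: two bonds form. C8-N5 drops to a single bond. C2-C3 is a triple bond on the left and a double bond on the right. The formal charges on N5 and O1 are gone. No pair of atoms bonded on the left comes apart.

Note on position: the changed group is bonded directly to C8, one of the atoms whose bonds change, on both sides of the arrow. On the left C8 is the carbon end of the nitrone; on the right it is the ring carbon between N5 and C2.

Right-hand side less left-hand side, taken between the separate, relaxed molecules of the two sides: that is either member's reaction energy; the four numbers rest on the structures optimised at B3LYP-D3(BJ)/def2-SVP; lower means more negative or less positive, and a lower member is named only where the two differ by more than 1.0 kcal/mol; the four reaction energies are electronic energies, computed for the gas phase.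

The acetyl member has a reaction energy of -48.0 kcal/mol at B3LYP-D3(BJ)/def2-SVP, the tert-butyl member one of -51.9 kcal/mol; the tert-butyl member's reaction energy is the lower of the two, by 3.9 kcal/mol.

For the reaction energy at B3LYP-D3(BJ)/def2-TZVP the calculation returns -42.0 kcal/mol for the acetyl member and -44.9 kcal/mol for the tert-butyl member: the tert-butyl member is lower in reaction energy by 2.9 kcal/mol.

The difference, the tert-butyl member's reaction energy less the acetyl member's, is itself a reaction energy: that of a formal exchange, the tert-butyl member's reaction run forwards and the acetyl member's run backwards.

From B3LYP-D3(BJ)/def2-SVP to B3LYP-D3(BJ)/def2-TZVP, +6.0 kcal/mol is the shift of the acetyl member's reaction energy and +7.0 kcal/mol that of the tert-butyl member's; the difference reads -3.9 kcal/mol at B3LYP-D3(BJ)/def2-SVP and -2.9 kcal/mol at B3LYP-D3(BJ)/def2-TZVP and so changes by 1.0 kcal/mol.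

The count for this class covers 482 pairs built from 461 reactions: by size, reaction energies shift by 7.5 kcal/mol in the median and differences change by 0.6 kcal/mol; eight in ten differences change by no more than 1.1 kcal/mol; ranking is possible at B3LYP-D3(BJ)/def2-SVP for 315 pairs: at B3LYP-D3(BJ)/def2-TZVP the ranking comes out the same in 285, opposite in none, too close to call in 30; this pair was itself counted for the class.

For one more pair from the class, take the difference at B3LYP-D3(BJ)/def2-TZVP to be its value at B3LYP-D3(BJ)/def2-SVP: within 1.1 kcal/mol of that value eight times out of ten; the ranking is kept in 285 of 315 ranked pairs; single reaction energies are shifted at least twice as much, 7.5 kcal/mol against 0.6 kcal/mol in the median; the accuracy of either level is not what these counts test.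

Held against that rule, this pair's difference changes by 1.0 kcal/mol, within the rule's 1.1 kcal/mol; and the tert-butyl member keeps the lower reaction energy from B3LYP-D3(BJ)/def2-SVP to B3LYP-D3(BJ)/def2-TZVP.

How often such an estimate holds was counted on some computed cases of the class; for further cases it may hold less often.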